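`c1ccc([C:9]2=[N:4][C@@H:6](c3ccco3)[CH2:5]2)cc1`

A phenyl group sits on C9 and a furyl group, joined through the carbon next to its ring oxygen, sits on C6 in the reaction `c1ccc([C:9]2=[N:4][C@@H:6](c3ccco3)[CH2:5]2)cc1>>c1ccc([C:9](/[N:4]=[CH:6]/c2ccco2)=[CH2:5])cc1`. The step drawn here, read from left to right, is a four-electron ring opening of a 1-azetine. The reactant is a ring of four atoms, C9, N4, C6 and C5 in that order around the ring, with one double bond, between C9 and N4. C9 carries no hydrogen: its bonds go to N4, to C5 and to the phenyl group. N4 carries no substituent beyond its two ring neighbours. C6 is the stereocentre of the molecule and bears the furyl group and one hydrogen, besides its bonds to N4 and C5. C5 is a methylene group that links C6 to C9. The phenyl and furan rings stand outside the four-membered ring, each attached by one single bond, and neither changes between the two sides of the arrow. Both sides have the same atoms, so the product is an isomer of the reactant. In the step, C5-C6 breaks; this is the ring bond that lies opposite the double bond between C9 and N4. C5-C9 rises to a double bond, N4-C6 rises to a double bond, and C9-N4 drops to a single bond. The product is an open chain with N4 inside it: C5 is now a terminal methylene group doubly bonded to C9, which keeps the phenyl group, and C6 is no longer a stereocentre, its furyl group and one hydrogen standing on a carbon doubly bonded to N4, with the furyl group drawn trans to C9. The geometries come from B3LYP-D3(BJ)/def2-SVP; the barriers, electronic energies in the gas phase, count from the reactant at its lowest located minimum. This step's barrier reads 25.9 kcal/mol at B3LYP-D3(BJ)/def2-SVP and 24.7 kcal/mol at B3LYP-D3(BJ)/def2-TZVP, a move by -1.2 kcal/mol. For that change the class's median is -1.3 kcal/mol over 328 steps computed alike; eight of ten lie between -1.7 kcal/mol and -0.7 kcal/mol; this step lies inside that span. The barrier at B3LYP-D3(BJ)/def2-SVP with the class's median added came within 0.6 kcal/mol of the barrier at B3LYP-D3(BJ)/def2-TZVP in eight of ten or more of these steps: allow for as much on a next step of the class. For this step too the sum came within the allowance: 24.6 kcal/mol, 0.1 kcal/mol from its barrier at B3LYP-D3(BJ)/def2-TZVP.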